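What barrier does the step `CCC[C:6](CCC)=[C:1]=O.C[C:2]#[CH:4]>>CCC[C:6]1(CCC)[C:1](=O)[C:2](C)=[CH:4]1` have in each of two kinds of calculation, where does it stand among the steps of its class, and what is to be allowed for on a next step of that class? C6 of the ketene `CCC[C:6](CCC)=[C:1]=O` carries two unbranched propyl groups and is joined by a double bond to C1, and C1 carries the oxygen through another double bond and has no further group. The alkyne `C[C:2]#[CH:4]` has a methyl group on C2 and a hydrogen on C4, with a triple bond between these two carbons. As drawn, from left to right, this step is a [2+2] cycloaddition of a ketene with an alkyne to a cyclobutenone. Two bonds form, and each joins a carbon of the ketene to a carbon of the alkyne. C6-C4 forms between the carbon with the two propyl groups and the alkyne carbon with the hydrogen. C1-C2 forms between the carbon with the oxygen and the alkyne carbon with the methyl group. In the same step C6-C1 drops to a single bond and C2-C4 drops to a double bond. No bond breaks as drawn, every atom of both reactants stands in the product, and no structure carries a formal charge. The product `CCC[C:6]1(CCC)[C:1](=O)[C:2](C)=[CH:4]1` holds a new four-membered carbon ring, in which C6 bears the two propyl groups and no hydrogen, C1 is the carbonyl carbon, and the ring double bond joins C2, with its methyl group, to C4, with its hydrogen. Counted from the separated molecules: electronic energies, gas phase, geometries from B3LYP-D3(BJ)/def2-SVP throughout. From B3LYP/def2-SVP to B3LYP-D3(BJ)/def2-SVP this step's barrier goes from 30.0 kcal/mol to 24.8 kcal/mol: by -5.2 kcal/mol. For that change the class's median is -5.9 kcal/mol over 65 steps computed alike; eight of ten lie between -7.9 kcal/mol and -4.7 kcal/mol; this step lies inside that span. A next step of this class computed alike: its barrier at B3LYP/def2-SVP plus the class's median, give or take 2.0 kcal/mol, is what to expect at B3LYP-D3(BJ)/def2-SVP: it held in eight of ten or more of these steps. On this step itself 30.0 kcal/mol with the median added gives 24.1 kcal/mol, 0.7 kcal/mol from the 24.8 kcal/mol at B3LYP-D3(BJ)/def2-SVP: within that allowance; taken as it is, the barrier at B3LYP/def2-SVP misses that at B3LYP-D3(BJ)/def2-SVP by 5.2 kcal/mol; this step is itself among the 65 steps counted.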